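The forecaster in this case could see the two structures, the bonds that change, the level and the medium. It could not see any energy, length, bond order or charge from the path. The reaction as drawn is `O=CC[C:2](=[O:10])[OH:11].[O:9]=[CH:7][OH:1]>>O=CC[C:2]([OH:10])=[O:11].[OH:9][CH:7]=[O:1]`. The step drawn here, read from left to right, is a tautomerisation by a 1,3-proton shift over a carboxylic acid. Partner A is `O=CCC(=O)O`, which bears C2, H11, O10 and O11, and partner B is `O=CO`, which bears O1, H1, C7 and O9.

The drawing can be read directly. Two bonds form and two break: H1 leaves O1 and ends on O10, while H11 leaves O11 and ends on O9. Each carbon keeps both of its oxygen atoms. On C2, O11-C2 rises to a double bond and C2-O10 drops to a single bond; on C7, C7-O1 rises to a double bond and O9-C7 drops to a single bond. C2 also carries a chain that ends in an aldehyde group, and C7 carries a hydrogen atom.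

The forecaster pictured the two partners joined in a cyclic arrangement, with both protons moving in concert. It reasoned that each end of the path would hold the same two molecules with their roles swapped. The forecaster concluded that the transition state should be central, and that any asymmetry would come from the aldehyde-bearing chain on C2. The forecaster thought that the oxygen atoms would have to draw closer before the protons pass. Each proton in flight should then sit roughly midway between its two oxygen atoms. The forecaster inferred a stretched H11-O11 and a shortened O10-H1 from this picture. For the barrier the forecaster reasoned that the protons would never become free and that the ring would already be organised. It judged the aldehyde group too remote to perturb the barrier.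

The account now passes to the calculation, and its conventions come next. The level is ωB97M-V/def2-TZVP//B3LYP-D3(BJ)/ma-def2-SVP (with p functions on hydrogen) in a conductor-like polarizable continuum model of water and the energies are given in electronic energy, unless something else is named; a barrier is counted from the complex of the two partners; the geometries were optimised in that medium too. How high, then, does the saddle point stand? The calculation gives a 6.8 kcal/mol barrier in electronic energy above the complex of the two partners at ωB97M-V/def2-TZVP//B3LYP-D3(BJ)/ma-def2-SVP (with p functions on hydrogen) in a conductor-like polarizable continuum model of water. The blind forecast of 6.0 kcal/mol for the barrier in electronic energy above the complex of the two partners at ωB97M-V/def2-TZVP//B3LYP-D3(BJ)/ma-def2-SVP (with p functions on hydrogen) in a conductor-like polarizable continuum model of water came out 0.8 kcal/mol too low, which counts as a hit. Next comes a 0.2 kcal/mol reaction energy in electronic energy between the minima at the two ends of the path at ωB97M-V/def2-TZVP//B3LYP-D3(BJ)/ma-def2-SVP (with p functions on hydrogen) in a conductor-like polarizable continuum model of water.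

The energy of the saddle point can also be viewed from the side of each partner. The electronic distortion energy of partner B at B3LYP-D3(BJ)/ma-def2-SVP (with p functions on hydrogen) in a conductor-like polarizable continuum model of water, 25.0 kcal/mol, is larger than that of partner A, 22.9 kcal/mol. Between the partners stands an electronic interaction energy of -53.8 kcal/mol between the two distorted partners at the transition state at B3LYP-D3(BJ)/ma-def2-SVP (with p functions on hydrogen) in a conductor-like polarizable continuum model of water. For the frontier orbitals of the separate molecules, the gap from the HOMO of partner A to the LUMO of partner B at B3LYP-D3(BJ)/ma-def2-SVP (with p functions on hydrogen), 7.1 eV, and the gap from the HOMO of partner B to the LUMO of partner A at B3LYP-D3(BJ)/ma-def2-SVP (with p functions on hydrogen), 6.9 eV, are about the same.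

What remains is the geometry of the four bonds to the moving protons, taken one at a time. The bond that H11 gives up is the place to begin. The path opens with H11-O11 measuring 1.01 Å at the reactant end of the path and passes through H11-O11 measuring 1.20 Å at the transition state. The forecast of 1.20 Å for H11-O11 came out exactly right, which counts as a hit. Turning to the bond that H1 makes, the product end of the path shows O10-H1 measuring 1.01 Å at the product end of the path, and the path passes through O10-H1 measuring 1.20 Å at the transition state. The forecast of 1.22 Å for O10-H1 came out 0.02 Å too long, which counts as a hit. The optimised saddle point also has H11-O9 measuring 1.22 Å and H1-O1 measuring 1.23 Å.

That leaves the look of the transition state. By bond order is meant the Wiberg bond order in the IAO basis, by charge the IAO charge, at B3LYP-D3(BJ)/ma-def2-SVP (with p functions on hydrogen). Around the two carbon atoms the picture is this: C2 carries an O11-C2 bond order of 1.42 at the transition state and a C2-O10 bond order of 1.41, and C7 carries a C7-O1 bond order of 1.45 and an O9-C7 bond order of 1.45. For the bonds to the protons, the bond order of H11-O9 at the transition state, 0.42, and that of O10-H1, 0.44, are about the same, and the bond order of H11-O11 at the transition state, 0.44, and that of H1-O1, 0.42, are about the same.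

What of the charges on the atoms in motion? For the proton H1 the path leads from H1 with a charge of 0.35 e at the reactant end of the path to H1 with a charge of 0.33 e at the transition state. For the proton H11 it leads from H11 with a charge of 0.35 e at the reactant end of the path to H11 with a charge of 0.33 e at the transition state. The two partners at the saddle point carry a net charge of 0.02 e on partner A at the transition state and a net charge of -0.02 e on partner B at the transition state.

The course of the step can be read from the same bond orders. The path has a single stage. Along the path O10-H1 and H11-O9 change together, and along the path H1-O1 and H11-O11 change together. Bond by bond, H11-O9 has made 50% of its change in bond order at the transition state, and O10-H1 has made 54% of its change in bond order. On the breaking side, H11-O11 has made 47% of its change in bond order, and H1-O1 has made 51% of its change in bond order. The four forming and breaking bonds have made 50% of their change in bond order on average. The blind forecast that the transition state would be central holds: this is a central transition state.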